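Let us put the step on the board: `COC[C@H:7]1[C:3](=O)[CH:4]=[C:6]1c1ccccc1>>COC/[CH:7]=[C:6](/c1ccccc1)[CH:4]=[C:3]=O`.

C3-C7 has to break. C3-C4 rises to a double bond, C6-C7 rises to a double bond, and C4-C6 drops to a single bond. No new bond forms between atoms that start apart. On the left, C3, C4, C6 and C7 make up a ring of four atoms as drawn. C3 carries the carbonyl oxygen, C6 carries the phenyl group, and C7 carries the methoxymethyl side chain. On the right, that ring is gone and we have an open chain that ends in the ketene unit at C3.

The step drawn here, read from left to right, is an electrocyclic ring opening of a cyclobutenone to a vinylketene.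

The saddle point and the minima on both sides of it are optimised at B3LYP-D3(BJ)/def2-SVP in the gas phase, and every other level on our board is a single point on those geometries. Two questions stand open. How high is the barrier at each level? And how far does that number differ from one level to the next?

We fix the convention for the energies: unless something else is named, an energy here is an electronic energy at B3LYP-D3(BJ)/def2-SVP in the gas phase, and a barrier is counted from the reactant at its lowest located minimum. For the barrier, the calculation finds a 27.5 kcal/mol barrier in electronic energy above the reactant at its lowest located minimum at B3LYP-D3(BJ)/def2-SVP in the gas phase. Computed as a single point, the next entry is a 25.1 kcal/mol barrier in electronic energy above the reactant at its lowest located minimum at B3LYP-D3(BJ)/def2-TZVP//B3LYP-D3(BJ)/def2-SVP in the gas phase. Beside it we write a 30.0 kcal/mol barrier in electronic energy above the reactant at its lowest located minimum at M06-2X/6-31G(d)//B3LYP-D3(BJ)/def2-SVP in the gas phase. The third single point brings a 30.6 kcal/mol barrier in electronic energy above the reactant at its lowest located minimum at ωB97X-D/6-311+G(d,p)//B3LYP-D3(BJ)/def2-SVP in the gas phase. The fourth brings a 32.6 kcal/mol barrier in electronic energy above the reactant at its lowest located minimum at ωB97X-D/def2-SVP//B3LYP-D3(BJ)/def2-SVP in the gas phase.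

The two ends of the step raise a question of their own: how far apart do they lie? We start with a 2.5 kcal/mol reaction energy in electronic energy between the separate, relaxed molecules of the two sides at B3LYP-D3(BJ)/def2-SVP in the gas phase. Next come a 1.0 kcal/mol reaction energy in electronic energy between the separate, relaxed molecules of the two sides at B3LYP-D3(BJ)/def2-TZVP//B3LYP-D3(BJ)/def2-SVP in the gas phase and a 4.1 kcal/mol reaction energy in electronic energy between the separate, relaxed molecules of the two sides at M06-2X/6-31G(d)//B3LYP-D3(BJ)/def2-SVP in the gas phase. The remaining two entries are a 6.0 kcal/mol reaction energy in electronic energy between the separate, relaxed molecules of the two sides at ωB97X-D/6-311+G(d,p)//B3LYP-D3(BJ)/def2-SVP in the gas phase and a 6.9 kcal/mol reaction energy in electronic energy between the separate, relaxed molecules of the two sides at ωB97X-D/def2-SVP//B3LYP-D3(BJ)/def2-SVP in the gas phase.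

With all of that on the board, we draw a new column for the shifts in the barrier against the geometry's own level, row by row, in the order we have used so far.

On the top row, set against B3LYP-D3(BJ)/def2-SVP, B3LYP-D3(BJ)/def2-TZVP//B3LYP-D3(BJ)/def2-SVP lowers the barrier, counted from the reactant at its lowest located minimum, by 2.4 kcal/mol, both in electronic energy in the gas phase. On the second row, set against B3LYP-D3(BJ)/def2-SVP, M06-2X/6-31G(d)//B3LYP-D3(BJ)/def2-SVP raises the barrier, counted from the reactant at its lowest located minimum, by 2.5 kcal/mol, both in electronic energy in the gas phase. On the third row, set against B3LYP-D3(BJ)/def2-SVP, ωB97X-D/6-311+G(d,p)//B3LYP-D3(BJ)/def2-SVP raises the barrier, counted from the reactant at its lowest located minimum, by 3.1 kcal/mol, both in electronic energy in the gas phase. On the bottom row, set against B3LYP-D3(BJ)/def2-SVP, ωB97X-D/def2-SVP//B3LYP-D3(BJ)/def2-SVP raises the barrier, counted from the reactant at its lowest located minimum, by 5.1 kcal/mol, both in electronic energy in the gas phase.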